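`C[C:6](C)=[N:3][C:7](=O)[N:1](C)C`

Notes to self on this nitrogen shift. C6 carries two methyl groups and a double bond to N3. N3 links C6 to C7, and C7 carries the carbonyl oxygen and N1, which bears two methyl groups of its own. So C6 and C7 are both bonded to N3, and neither is bonded to the other.

Written out, the step is `C[C:6](C)=[N:3][C:7](=O)[N:1](C)C>>C[C:6](C)([N:3]=[C:7]=O)[N:1](C)C`.

On the right-hand side N1 sits on C6, and C7 has become the central carbon of an isocyanate. Counting neighbours helps here. C6 goes from three neighbours to four: its two methyl carbons, N3 and now N1. C7 goes from three neighbours to two: N3 and the oxygen. N3 has two neighbours on both sides. C6-N1 forms and N1-C7 breaks. C6-N3 drops to a single bond and N3-C7 rises to a double bond. The methyl groups stay on the atoms that carry them. At the transition state the reacting atoms form a ring of four atoms.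

Next, what one would expect from the structures alone. The forecaster argued that the N1-C7 bond should be strengthened by delocalisation of the N1 lone pair into the carbonyl, so breaking it would cost a good deal. Attack of N1 on C6 was expected to lead the way. The electrons of the C6-N3 double bond should then slide onto N3, and N3 would expel N1 from C7. The forecaster concluded that formation of C6-N1 would run ahead of cleavage of N1-C7. A four-centre geometry should offer no resting point, so the path would run through one transition state with no intermediate. The forecaster judged the step to be uphill since the conjugation of the reactant would be lost and the new bond at a quaternary carbon should be weak. It reasoned that an uphill step would put the transition state late, with N1-C7 largely broken there. The forecaster concluded that the four-atom ring, the amide-type bond and the uphill balance would together set the size of the barrier.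

Now the calculation, walking from the reactant end towards the product end. A convention for these notes: barriers are counted from the minimum at the reactant end of the path; unless something else is named they are given in electronic energy, in the gas phase, at B3LYP-D3(BJ)/def2-SVP. Likewise, the bond orders are of Wiberg's kind, in the IAO basis and the charges are IAO charges.

Two things to watch at each point: the gap between N1 and C6, and the bond between N1 and C7. Near the start of the stretch, those are the atoms to look at. 1% into the stretch of the path in which the bonds change, the electronic energy at B3LYP-D3(BJ)/def2-SVP in the gas phase stands at 13.0 kcal/mol above the minimum at the reactant end of the path; C6-N1 is 2.81 Å long (bond order 0.02), N1-C7 is 1.41 Å long (1.06).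

Where along this stretch is the top of the climb? The transition state lies at 63% of the stretch of the path in which the bonds change. The blind forecast that the transition state would be late does not hold: judged by how far the bond changes have come, the transition state is early.

Back to N1 and its two carbons at that spot. 63% into the stretch of the path in which the bonds change, the electronic energy at B3LYP-D3(BJ)/def2-SVP in the gas phase stands at 43.3 kcal/mol above the minimum at the reactant end of the path; C6-N1 is 2.07 Å long (bond order 0.40), N1-C7 is 1.56 Å long (0.79). At 63% of that stretch the path is not yet at its end: the energy there lies 35.0 kcal/mol above the minimum at the product end of the path. The whole step carries an 8.3 kcal/mol reaction energy in electronic energy between the minima at the two ends of the path at B3LYP-D3(BJ)/def2-SVP in the gas phase.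

How high is the step, then? The calculation puts the climb at a 43.3 kcal/mol barrier in electronic energy above the minimum at the reactant end of the path at B3LYP-D3(BJ)/def2-SVP in the gas phase. Beside it stands a 42.6 kcal/mol barrier in electronic energy above the minimum at the reactant end of the path at ωB97M-V/def2-TZVP//B3LYP-D3(BJ)/def2-SVP in the gas phase. On the height, the blind forecast of 40.0 kcal/mol for the barrier in electronic energy above the minimum at the reactant end of the path at B3LYP-D3(BJ)/def2-SVP in the gas phase lies 3.3 kcal/mol under the calculated value.

How many stages does the path take? The blind forecast that the path would run in one stage holds: the path runs in one stage.

What remains is how C6-N1 and N1-C7 stand against each other along the path. C6-N1 is half changed at 67% of the stretch of the path in which the bonds change. N1-C7 is half changed at 78% of that stretch. The blind forecast that C6-N1 would change before N1-C7 along the path has the numbers leaning in its favour: they put C6-N1 ahead, though not by enough on every measure for a firm call.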